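How high is the barrier of the step `O=C/[CH:8]=[CH:3]/[CH2:6][O:2][C:1](C(Cl)(Cl)Cl)=[NH:9]>>O=C[C@@H:8]([NH:9][C:1](C(Cl)(Cl)Cl)=[O:2])[CH:3]=[CH2:6]` at each of three levels of theory, all taken on one set of structures?

The ring of atoms in which the bonds change runs N9, C1, O2, C6, C3, C8 and closes back to N9: at the saddle point these six reacting atoms form a ring, in a chair. In the reactant, C1 carries the trichloromethyl group, a double bond to N9 and a single bond to O2. O2 is joined to C6, C6 is bonded to C3, C3 has a double bond to C8, and C8 bears the formyl group. The new bond N9-C8 forms and O2-C6 breaks. In the same step C1-O2 rises to a double bond and N9-C1 drops to a single bond, while C6-C3 rises to a double bond and C3-C8 drops to a single bond. In the product, C8 bears N9, the formyl group and C3, and C1 is the carbonyl carbon of the amide. As drawn, from left to right, this step is a [3,3]-sigmatropic rearrangement of an allylic imidate to an amide (the Overman type).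

Two questions are open. How high does the saddle point stand above the reactant, and what is the energy of the whole step? And what do other levels give on the same structures?

The saddle point and the minima on both sides were optimised at B3LYP-D3(BJ)/def2-SVP in the gas phase. Energies are given in electronic energy at B3LYP-D3(BJ)/def2-SVP in the gas phase and a barrier is counted from the reactant at its lowest located minimum, unless something else is named. The climb to the saddle point comes out as a barrier of 33.7 kcal/mol at B3LYP-D3(BJ)/def2-SVP in the gas phase, in electronic energy, above the reactant at its lowest located minimum. The whole step comes with a reaction energy of -15.6 kcal/mol at B3LYP-D3(BJ)/def2-SVP in the gas phase, in electronic energy, between the reactant and the product, each at its lowest located minimum.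

Two further levels remain, each a single point on those structures. What is the barrier at the first of them? This single point returns a barrier of 36.9 kcal/mol at B3LYP/6-31G(d)//B3LYP-D3(BJ)/def2-SVP in the gas phase, in electronic energy, above the reactant at its lowest located minimum. From B3LYP-D3(BJ)/def2-SVP to B3LYP/6-31G(d)//B3LYP-D3(BJ)/def2-SVP the barrier, counted from the reactant at its lowest located minimum, rises by 3.2 kcal/mol; both barriers are in electronic energy in the gas phase. And the energy of the whole step? Here the calculation has a reaction energy of -11.4 kcal/mol at B3LYP/6-31G(d)//B3LYP-D3(BJ)/def2-SVP in the gas phase, in electronic energy, between the reactant and the product, each at its lowest located minimum.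

What does the last single point give for the climb? It returns a barrier of 37.2 kcal/mol at PBE0-D3(BJ)/def2-TZVP//B3LYP-D3(BJ)/def2-SVP in the gas phase, in electronic energy, above the reactant at its lowest located minimum. From B3LYP-D3(BJ)/def2-SVP to PBE0-D3(BJ)/def2-TZVP//B3LYP-D3(BJ)/def2-SVP the barrier, counted from the reactant at its lowest located minimum, rises by 3.5 kcal/mol; both barriers are in electronic energy in the gas phase. For the whole step, the last entry is a reaction energy of -14.1 kcal/mol at PBE0-D3(BJ)/def2-TZVP//B3LYP-D3(BJ)/def2-SVP in the gas phase, in electronic energy, between the reactant and the product, each at its lowest located minimum.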